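`C/[CH:8]=[CH:2]/Cl.C[C:4](=[O:5])[O:3][OH:9]>>C[C@H:8]1[C@H:2](Cl)[O:9]1.C[C:4]([OH:5])=[O:3]`

`C/[CH:8]=[CH:2]/C.C[C:4](=[O:5])[O:3][OH:9]>>C[C@@H:8]1[C@@H:2](C)[O:9]1.C[C:4]([OH:5])=[O:3]`

Read from left to right, both reactions drawn here are of one class: each is an epoxidation of an alkene by a peracid (the Prilezhaev reaction).

The single change between the two structures is the group on C2: the chloro member carries a chlorine atom there, the methyl member a methyl group. This group stands directly on a reacting atom, one of the two alkene carbons that gain a bond to oxygen. In both members C8 carries a methyl group and is joined to C2 by the double bond. The partner in both is peracetic acid: C4 bears the carbonyl oxygen O5 and the peroxide oxygen O3, and O3 is joined to O9, which holds H9. C8-O9 and C2-O9 form. O9-O3 and O9-H9 break, and H9-O5 forms. C8-C2 drops to a single bond, C4-O5 drops to a single bond and O3-C4 rises to a double bond. The products are an epoxide, a three-membered ring of two carbons and one oxygen that keeps both substituents, and acetic acid.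

For either member a barrier is the height above the separated molecules; one set of geometries, from B3LYP-D3(BJ)/def2-SVP, serves both levels; a gap is called only where it is larger than 1.0 kcal/mol; the numbers compared are electronic energies in the gas phase.

At M06-2X/def2-TZVP one finds a barrier of 30.2 kcal/mol for the chloro member and of 25.4 kcal/mol for the methyl member: the two lie 4.8 kcal/mol apart, and the methyl member has the lower barrier.

For the chloro member the barrier at ωB97M-V/def2-TZVP is 26.5 kcal/mol, for the methyl member it is 21.4 kcal/mol; between the two lies a gap of 5.1 kcal/mol, the methyl member being the lower.

With the change of level the chloro member's barrier moves by -3.7 kcal/mol and the methyl member's by -4.0 kcal/mol; the gap, the methyl member's barrier less the chloro member's, goes from -4.8 kcal/mol to -5.1 kcal/mol: a move of 0.3 kcal/mol.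

Taking the counted pairs of the class together, 570 pairs of 412 reactions, by size, the median move is 4.1 kcal/mol for a barrier and 0.2 kcal/mol for a gap, and eight gaps of ten move by 0.5 kcal/mol or less; 443 of the pairs have a gap that is called at M06-2X/def2-TZVP: at ωB97M-V/def2-TZVP the order is kept in 422 of these, turned round in none and too close to call in 21; the count takes in this pair too.

As for a further pair of this class, take the gap at M06-2X/def2-TZVP as the estimate of the gap at ωB97M-V/def2-TZVP, usually to within 0.5 kcal/mol; a barrier by itself moves by 4.1 kcal/mol in the median, at least twice as far as a gap (0.2 kcal/mol); these numbers are on the change of level alone, not on how true either level is.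

Worked on this pair: a move of 0.3 kcal/mol, within the allowance of 0.5 kcal/mol; the pair's order holds: the methyl member has the lower barrier at M06-2X/def2-TZVP and at ωB97M-V/def2-TZVP.

How often such an estimate holds was counted on some computed cases of the class; for further cases it may hold less often.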